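The nitro group of `O=[N+]([O-])[c:2]1nc[cH:4][n:8][n:1]1` sits on C2, which is joined to N1, while C4 carries a hydrogen and is joined to N8. N1 and N8 are neighbours. That molecule is a six-membered ring with three nitrogen atoms. In `[CH:5]#[C:9]C[Si](C)(C)C`, the trimethylsilylmethyl group sits on the internal alkyne carbon C9, and the terminal carbon C5 carries a hydrogen. The step as drawn is `O=[N+]([O-])[c:2]1nc[cH:4][n:8][n:1]1.C[Si](C)(C)C[C:9]#[CH:5]>>C[Si](C)(C)C[c:9]1[cH:4]cn[c:2]([N+](=O)[O-])[cH:5]1.[N:8]#[N:1]`. C2-C5 and C4-C9 are new bonds, and C2-N1 and N8-C4 are lost. N1 and N8 leave as `N#N`, and in `C[Si](C)(C)C[c:9]1[cH:4]cn[c:2]([N+](=O)[O-])[cH:5]1` the atom C5 stands between C2 and C9.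

The step drawn here, read from left to right, is a Diels-Alder reaction of a triazine or pyridazine with an alkyne in which dinitrogen leaves in the same kinetic step. From the saddle point the path followed at this level leads down to the aromatic ring and dinitrogen and passes the bicyclic adduct's geometry without stopping at a minimum.

How high is the saddle point of this step, and in which kind of energy? From where is it counted? Where does the step lead?

From here on, unless the sentence names something else, read every energy as electronic energy at ωB97M-V/def2-TZVP on geometries from B3LYP-D3(BJ)/def2-SVP in the gas phase and every barrier as measured from the separated molecules. The calculation gives a 19.1 kcal/mol barrier above the separated molecules, in electronic energy at ωB97M-V/def2-TZVP//B3LYP-D3(BJ)/def2-SVP in the gas phase. Adding zero-point energy brings a 20.1 kcal/mol barrier above the separated molecules, in electronic energy with zero-point energy at ωB97M-V/def2-TZVP//B3LYP-D3(BJ)/def2-SVP in the gas phase. Enthalpy is the next kind of energy, with a 19.4 kcal/mol barrier above the separated molecules, in enthalpy at ωB97M-V/def2-TZVP//B3LYP-D3(BJ)/def2-SVP in the gas phase. Free energy then brings a 33.9 kcal/mol barrier above the separated molecules, in free energy (harmonic, 1 atm) at ωB97M-V/def2-TZVP//B3LYP-D3(BJ)/def2-SVP in the gas phase.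

The treatment of low modes after Grimme places the entropy of each vibration between that of a harmonic oscillator and that of a free rotor, closer to the rotor the softer the vibration, while zero-point energy and enthalpy stay harmonic. This treatment leads to a 34.7 kcal/mol barrier above the separated molecules, in free energy (low modes after Grimme, 1 atm) at ωB97M-V/def2-TZVP//B3LYP-D3(BJ)/def2-SVP in the gas phase. A change of standard state leads to a 32.0 kcal/mol barrier above the separated molecules, in free energy (harmonic, 1 M) at ωB97M-V/def2-TZVP//B3LYP-D3(BJ)/def2-SVP in the gas phase. With the low modes treated after Grimme, the figure is a 32.8 kcal/mol barrier above the separated molecules, in free energy (low modes after Grimme, 1 M) at ωB97M-V/def2-TZVP//B3LYP-D3(BJ)/def2-SVP in the gas phase.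

The two partners also form a complex, and this complex is a second starting point for the count. In electronic energy, this zero yields a 24.8 kcal/mol barrier above the complex of the two partners, in electronic energy at ωB97M-V/def2-TZVP//B3LYP-D3(BJ)/def2-SVP in the gas phase. In free energy, it yields a 27.8 kcal/mol barrier above the complex of the two partners, in free energy (harmonic, 1 M) at ωB97M-V/def2-TZVP//B3LYP-D3(BJ)/def2-SVP in the gas phase. How far apart do the two zeros lie? Counted from the complex of the two partners the barrier in electronic energy at B3LYP-D3(BJ)/def2-SVP in the gas phase is 8.4 kcal/mol higher than counted from the separated molecules. The depth of the complex is no sharp number here: in a double-zeta basis close partners borrow each other's basis functions, and that lowers both the complex and the transition state by a few kcal/mol against the separated molecules.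

The step ends with a reaction energy that comes to -103.5 kcal/mol between the minima at the two ends of the path, in electronic energy at B3LYP-D3(BJ)/def2-SVP in the gas phase. The path also shows a reaction energy that comes to -105.7 kcal/mol between the minima at the two ends of the path, in electronic energy at ωB97M-V/def2-TZVP//B3LYP-D3(BJ)/def2-SVP in the gas phase.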